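`C[CH:9](C)[CH3:3].N[CH:1]=[O:5]`

I list the bonds to be made and broken. C9-H3 forms. C3-C1 forms. C3-O5 forms. C3-H3 breaks. C9-C3 breaks. That is three bonds made and two bonds broken in a single step.

Now the molecules. One partner is `C[CH:9](C)[CH3:3]`, a branched alkane. The other is `N[CH:1]=[O:5]`, with a carbonyl group and an amino group on the same carbon. The products are `C[CH2:9]C` and `N[CH:1]1[O:5][CH2:3]1`.

I trace each atom. C3 is a methyl carbon on C9. It carries H3. In the products the former H3 sits on C9, and C3 has left the alkane as a methylene unit. That unit ends up bonded to both C1 and O5. C1 and O5 are already joined, so a three-membered ring closes. The carbonyl bond C1-O5 drops to a single bond. What is left of the alkane is one carbon poorer.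

My questions. Do the five bonds change at once, or in some sequence? Where on the path is the transition state? How high is it? What do the ring bonds look like near the product end?

I need a language for how far a bond has come. I fix it now: the charges are IAO charges and the bond orders are of Wiberg's kind, in the IAO basis.

I take the sequence as my starting question. I pair one bond on the alkane side with one bond of the ring. The calculation gives a clear call: along the path C3-C1 lags behind C9-C3. I do the same with the hydrogen and the oxygen, and along the path C3-O5 lags behind C3-H3.

Next, the location of the top. Before any energy I fix the convention: barriers are counted from the complex of the two partners; unless something else is named they are given in electronic energy, in the gas phase, at B3LYP-D3(BJ)/def2-SVP.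

As to the place, the transition state lies at 40% of the stretch of the path in which the bonds change. I look at the methylene carbon there. How is C3 held by its old neighbours, and how by its new ones? The calculation finds that at 40% of the stretch of the path in which the bonds change the electronic energy at B3LYP-D3(BJ)/def2-SVP in the gas phase is 104.2 kcal/mol above the complex of the two partners, with C9-H3 at 1.16 Å (bond order 0.71), C3-C1 at 2.41 Å (0.13), C3-O5 at 2.30 Å (0.18), C3-H3 at 1.54 Å (0.24), C9-C3 at 2.58 Å (0.23).

So how high is the climb? The calculation puts the step at a 104.2 kcal/mol barrier in electronic energy above the complex of the two partners at B3LYP-D3(BJ)/def2-SVP in the gas phase. With the second method on the same geometry it gives a 104.0 kcal/mol barrier in electronic energy above the complex of the two partners at ωB97M-V/def2-TZVP//B3LYP-D3(BJ)/def2-SVP in the gas phase.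

I move to the product end. The thing to look at now is the ring. How close is C3 to C1 and to O5? What remains between C3 and the alkane fragment? What is the energy there? According to the calculation, at 98% of the stretch of the path in which the bonds change the electronic energy at B3LYP-D3(BJ)/def2-SVP in the gas phase is 68.6 kcal/mol above the complex of the two partners, with C9-H3 at 1.11 Å (bond order 0.94), C3-C1 at 1.69 Å (0.82), C3-O5 at 1.63 Å (0.85), C3-H3 at 2.23 Å (0.01), C9-C3 at 3.20 Å (0.01).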